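What happens at the saddle point of this carbon dioxide loss: how far have the bonds come there, and where does that place the step among others of its class?

Start at the reactant end of the path, before any bond has started to change, with the whole step written out: `CN(C)C(=O)[C:2]1=[CH:9][C@H:5](C)[O:8][C:4](=O)[CH2:6]1>>CN(C)C(=O)[C:2](/[CH:9]=[CH:5]\C)=[CH2:6].O=[C:4]=[O:8]`.

The step drawn here, read from left to right, is a retro-hetero-Diels-Alder loss of carbon dioxide from a 3,6-dihydro-2-pyranone to a diene.

The molecule on the left, `C[C@H:5]1[CH:9]=[C:2](C(=O)N(C)C)[CH2:6][C:4](=O)[O:8]1`, is a six-membered ring of five carbons and one oxygen. Walk round it from C2. C2 is joined by a double bond to C9, which carries one hydrogen. C9 is joined to C5, which carries one hydrogen and a methyl group and is the one stereocentre of the molecule. C5 is joined to the ring oxygen O8, O8 to the carbonyl carbon C4, C4 to the methylene carbon C6, and C6 closes the ring back to C2. O8 and C4 are therefore the link of a cyclic ester, and C4 bears its carbonyl oxygen outside the ring. C2 bears the dimethylamide group, attached through that group's carbonyl carbon.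

Now the changes, bond by bond. Two bonds break, C6-C4 and C5-O8, and both are ring bonds. C4 and O8 leave the ring as one unit and take the carbonyl oxygen on C4 with them. O8-C4 rises to a double bond, and that unit is carbon dioxide, `O=C=O`. The four carbons that remain make up the chain C6, C2, C9, C5. Every other change is a change of order between atoms that are already joined. C6-C2 rises to a double bond, C9-C5 rises to a double bond, and C2-C9 drops to a single bond.

The molecule on the right, `[CH2:6]=[C:2](/[CH:9]=[CH:5]\C)C(=O)N(C)C`, is the diene. C6 is its methylene end, and C2, an inner carbon, keeps the dimethylamide group. C9, the other inner carbon, keeps its hydrogen. C5, the far end, keeps its hydrogen and methyl group and is now a carbon of a double bond, so the stereocentre is gone. The double bond between C9 and C5 is drawn cis, with C2 and the methyl group on the same side.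

How far a bond has come means the share that it has made of its change in Wiberg bond order between the path's two ends; energies are electronic, at B3LYP-D3(BJ)/def2-SVP, in the gas phase, counted from the minimum at the reactant end of the path. 40.4 kcal/mol up to the saddle point, +1.6 kcal/mol from end to end of the path. The saddle point in numbers: C6-C4 1.74 Å (bond order 0.64) and C5-O8 2.29 Å (bond order 0.22). At the saddle point the two breaking bonds have come 55% of their way on the mean; its class, 409 steps computed alike, has a median of 53%, with eight of ten from 50% to 56%: this step lies at the upper edge of that span, within a point of its end. Up to a reaction energy of -0.4 kcal/mol, their median, these steps make up the half with the lower reaction energies, with saddle points at a median of 53%; the other half at 54%: within a point of each other: in this class the two halves do not part; this step is of the half with the higher reaction energies. Three classes computed alike, in the order of their median reaction energies, each with that median and with the median of how far the bonds have come at its saddle points: 166 steps of the kind an intramolecular Diels-Alder reaction: -36.3 kcal/mol, 35%; 68 steps of the kind a [2+2] cycloaddition of two ketenes to a cyclobutane-1,3-dione: -27.8 kcal/mol, 39%; this step's own class, 409 steps: -0.4 kcal/mol, 53%. Over the steps of this step's class the bond in C6-C4's place is the further along at the saddle point in 0 of every 100, the one in C5-O8's place in 100; in 0 the two are level or no call can be made; in this step C5-O8 is the further along. A next step of this step's class has 3 points to allow for around the class's median: eight of ten or more of its steps keep within that. This step's barrier is better taken from ωB97M-V/def2-TZVP, which on the same geometries gives 47.4 kcal/mol.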